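I begin with what is drawn. `[CH2:3]=[N+:8]=[N-:2]` is a chain of three heavy atoms. C3 is the methylene end, N8 sits in the middle, and N2 is the terminal nitrogen. `C[C:9]#[C:6]c1ccccn1` is an alkyne with two different carbons. C9 carries a methyl group. C6 carries the pyridine ring, joined through the ring carbon next to the ring nitrogen.

The chain has two ends and the alkyne has two carbons. That gives me two ways to join them. Each way ends in a ring of five atoms as drawn.

On path 1, C3 goes to C9 and N2 goes to C6: `[CH2:3]=[N+:8]=[N-:2].C[C:9]#[C:6]c1ccccn1>>C[C:9]1=[C:6](c2ccccn2)[N:2]=[N:8][CH2:3]1`. C3-C9 forms and N2-C6 forms. The pyridine ring then sits on the carbon bonded to N2.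

On path 2 the pairing is crossed: `[CH2:3]=[N+:8]=[N-:2].C[C:9]#[C:6]c1ccccn1>>C[C:9]1=[C:6](c2ccccn2)[CH2:3][N:8]=[N:2]1`. C3-C6 forms and N2-C9 forms. Now the methyl group sits on the carbon bonded to N2. On either path C3-N8 drops to a single bond, and C6-C9 drops from a triple to a double bond.

Which pairing has the lower barrier? The drawing alone leaves me with that question, and a forecaster has already tried it. The forecaster reasoned from these structures that C3 would be the nucleophilic end of the chain. It reasoned that the pyridine ring would make C9 the better site for C3. It thought that charge building up at C6 would spread into the pyridine ring. The forecaster judged that path 1 would also place N2 beside the ring and keep the methylene end away from it. On path 2, charge would build up on C9 with only a methyl group beside it. The forecaster reasoned that the methyl group on C9 would weaken the polarisation of the alkyne and limit the gap. The forecaster expected that path 1 would have the lower barrier.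

For the energies, unless something else is named, barriers are counted from the separated molecules and given in electronic energy, in the gas phase, at ωB97M-V/def2-TZVP//B3LYP-D3(BJ)/def2-SVP. The blind forecast that path 1 would have the lower barrier does not hold: the barrier in electronic energy above the separated molecules at ωB97M-V/def2-TZVP//B3LYP-D3(BJ)/def2-SVP in the gas phase on path 1, 17.9 kcal/mol, is higher than that on path 2, 14.7 kcal/mol. On the size of the gap, the blind forecast of 2.5 kcal/mol for the gap by which path 1 would lie below the other, both barriers taken in electronic energy above the separated molecules at ωB97M-V/def2-TZVP//B3LYP-D3(BJ)/def2-SVP in the gas phase, came out 5.7 kcal/mol too large.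

I put the two barriers side by side once more. The barrier in electronic energy above the separated molecules at ωB97M-V/def2-TZVP//B3LYP-D3(BJ)/def2-SVP in the gas phase of path 1 lies 3.2 kcal/mol above that of path 2. I note the outcome and move on. Path 2 is favoured over path 1, of the paths computed.

Now I follow each path to its saddle point. The reacting atoms form a ring of five atoms on both paths. I need one convention for the bonds: by bond order is meant the Wiberg bond order in the IAO basis, at B3LYP-D3(BJ)/def2-SVP.

I take path 1. Its saddle point shows lengths of 2.16 Å for C3-C9 and 2.48 Å for N2-C6 at the transition state of path 1. C3-C9 has covered 33% of the way to its product bond order, and N2-C6 has covered 18% of the way to its product bond order. I compare the two new bonds of this path directly. At the transition state of path 1, C3-C9 is further along than N2-C6.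

Now path 2. Its saddle point has lengths of 2.23 Å for C3-C6 and 2.42 Å for N2-C9 at the transition state of path 2. C3-C6 has covered 28% of the way to its product bond order, and N2-C9 has covered 20% of the way to its product bond order.

Where do the two saddle points stand on their paths? The transition state is early in both paths.

What about the two products? The reaction energy in electronic energy between the separate, relaxed molecules of the two sides at ωB97M-V/def2-TZVP//B3LYP-D3(BJ)/def2-SVP in the gas phase on path 2, -58.7 kcal/mol, and that on path 1, -59.0 kcal/mol, are about the same.

One check remains: the level used for the geometries. The barrier in electronic energy above the separated molecules at B3LYP-D3(BJ)/def2-SVP in the gas phase on path 1, 14.5 kcal/mol, is higher than that on path 2, 10.8 kcal/mol.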